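Student: In this step between methanol and an aldehyde, which bonds change, and how high is the barrier?

Tutor: Take the groups at the reacting atoms from the reaction as drawn: `[CH3:4][OH:6].CC(C)(c1ccccn1)[CH:8]=[O:1]>>[CH2:4]=[O:6].CC(C)(c1ccccn1)[CH2:8][OH:1]`. The step drawn here, read from left to right, is an uncatalysed transfer of two hydrogens from an alcohol to a carbonyl group.

On the left stands methanol, `[CH3:4][OH:6]`. Its carbon, C4, carries three hydrogens, H4 among them, and is bonded to O6, whose one hydrogen is H6. The partner is the aldehyde `CC(C)([CH:8]=[O:1])c1ccccn1`. Its carbon, C8, carries one hydrogen, has a double bond to O1, and is joined to a quaternary carbon. That quaternary carbon bears two methyl groups and a pyridine ring, attached through the ring carbon next to the ring nitrogen. The pyridine ring has six ring atoms, and none of its bonds stands among those that change.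

Two hydrogens pass from methanol to the aldehyde. The H4-C4 bond breaks and the H4-C8 bond forms, which takes H4 from carbon to carbon. The O6-H6 bond breaks and the H6-O1 bond forms, which takes H6 from oxygen to oxygen. In the same step, the C4-O6 bond rises to a double bond and the C8-O1 bond drops to a single bond.

What is new on the right is formaldehyde, `[CH2:4]=[O:6]`, in which C4 bears two hydrogens and a double bond to O6, and the alcohol `CC(C)([CH2:8][OH:1])c1ccccn1`, in which C8 bears two hydrogens and O1 bears the former H6.

Geometries from B3LYP-D3(BJ)/def2-SVP; on them electronic energies in the gas phase, barriers from the separated molecules. At B3LYP-D3(BJ)/def2-SVP this step's barrier is 19.7 kcal/mol, at ωB97M-V/def2-TZVP 28.7 kcal/mol: a move by +9.0 kcal/mol. Eight of ten of the 75 steps of its class computed alike show a move between +8.6 kcal/mol and +9.8 kcal/mol, with a median of +9.1 kcal/mol: this step lies inside that span. Add the class's median to a barrier at B3LYP-D3(BJ)/def2-SVP: in eight of ten or more of these steps the sum lay within 0.7 kcal/mol of the barrier at ωB97M-V/def2-TZVP; on a next step of the class allow for as much. This step's own sum, 28.8 kcal/mol, misses its barrier at ωB97M-V/def2-TZVP by 0.1 kcal/mol: within the allowance; with nothing added the two barriers lie 9.0 kcal/mol apart; this step is itself among the 75 steps counted.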